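Start with what you can read off the drawing, the groups on and next to the reacting atoms: `C[C:9]([CH3:8])=[C:10](C)[N-:5][N+:7]#[C:3]c1c(F)c(F)c(F)c(F)c1F>>C[C:9](=[CH2:8])/[C:10](C)=[N:5]\[N:7]=[CH:3]\c1c(F)c(F)c(F)c(F)c1F`. As drawn, from left to right, this step is a [1,6] shift of hydrogen from a methyl group, cis to the dipole on the far carbon of the vinyl group, to the nitrile carbon of an N-vinyl nitrile imine, giving an azine. This shift is one of two rival steps of this nitrile imine, and this calculation does not show it to beat the other, ring closure to a 4H-pyrazole. What does the reactant carry? Take C3 to begin with: it bears a pentafluorophenyl ring, with five fluorines on the ring, and it is triply bonded to N7, which has the formal positive charge. N7 is joined to N5, which has the formal negative charge. N5 sits on C10, and C10 bears a methyl group and is doubly bonded to C9. C9 bears two methyl groups, and the carbon of one of them is labelled C8; this is the group that carries the hydrogen H8. Which bonds have to change? You can see that H8-C8 breaks and H8-C3 forms, so H8 ends up on the nitrile carbon. What happens to the bonds between those two carbons? C8-C9 rises to a double bond, C10-N5 rises to a double bond, and C9-C10 drops to a single bond. N7-C3, triple in the reactant, is drawn double in the product. And what is new in the product? C3 now bears the former H8 beside its pentafluorophenyl ring, C8 is a methylene end on C9, and the formal charges on N5 and N7 are gone. Geometries from B3LYP-D3(BJ)/def2-SVP; on them electronic energies in the gas phase, barriers from the reactant at its lowest located minimum. At B3LYP/def2-SVP this step's barrier is 26.7 kcal/mol, at B3LYP-D3(BJ)/def2-SVP 24.8 kcal/mol: a move by -1.9 kcal/mol. Over 99 steps of the class, computed alike, that change has a median of -2.5 kcal/mol; its middle eight tenths run from -3.3 kcal/mol to -0.9 kcal/mol: this step lies inside that span. What carries over to a next step computed alike is the barrier at B3LYP/def2-SVP plus the class's median, with an allowance of 1.6 kcal/mol, as an estimate of the barrier at B3LYP-D3(BJ)/def2-SVP: among the steps counted the allowance covered eight of ten or more. With nothing added this step's barriers at B3LYP/def2-SVP and at B3LYP-D3(BJ)/def2-SVP lie 1.9 kcal/mol apart; the sum comes to 24.2 kcal/mol with the median, 0.6 kcal/mol away: within the allowance. The 99 steps counted include this step.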